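The forecaster had the drawn structures, the bonds that change and the setting of the calculation, and it had no number at all. This is the drawing it worked from: `COC[C:3](COC)=[S+:6][O-:1].C[C:9]#[C:7]Br>>COC[C:3]1(COC)[S:6][O:1][C:9](C)=[C:7]1Br`. The step drawn here, read from left to right, is a 1,3-dipolar cycloaddition of a sulfine (a thiocarbonyl oxide) to an alkyne. Partner A is `COC[C:3](COC)=[S+:6][O-:1]`, which bears O1, C3 and S6, and partner B is `C[C:9]#[C:7]Br`, which bears C7 and C9.

Reading the drawing as a synthetic chemist would, C3 on partner A carries two methoxymethyl groups and is double-bonded to S6. S6 carries O1, with a positive formal charge on sulfur and a negative one on oxygen. On partner B, C7 carries the bromine, C9 carries the methyl group, and a triple bond joins them. Two bonds form, C3-C7 and O1-C9, and the product has a ring of five atoms: C3, S6, O1, C9 and C7. C3-S6 drops to a single bond, and the triple bond between C7 and C9 ends as the ring double bond.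

The forecaster pictured C3 and O1 as the two ends of a three-atom unit with S6 in the middle. It reasoned that the methoxymethyl groups made C3 rather electrophilic and that the bromine made C7 the electrophilic alkyne carbon. The forecaster judged the pairing of C3 with C7 and of O1 with C9 to be electronically imperfect, so the reaction should lean on orbital overlap. It argued that a linear alkyne had to distort on the way in and that the quaternary centre at C3 would add cost. The forecaster concluded that the barrier should carry all of these costs. The forecaster reasoned that the carbon end was the one most capable of covalent overlap, so C3-C7 should be the shorter forming bond at the transition state. The forecaster expected the oxygen end to be the harder terminus, forming its bond over a longer distance. The forecaster expected both bonds to stay extended compared with the product and the alkyne to be partly bent, so the transition state should sit in the central region.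

How high is the climb? Unless something else is named, an energy here is an electronic energy at ωB97M-V/def2-TZVP on geometries from B3LYP-D3(BJ)/def2-SVP in the gas phase, and a barrier is counted from the separated molecules. Start with what it costs to bend the two molecules into shape. The electronic distortion energy of partner A at B3LYP-D3(BJ)/def2-SVP in the gas phase, 10.9 kcal/mol, is smaller than that of partner B, 13.4 kcal/mol. The 10.9 kcal/mol of electronic energy to distort partner A, the 13.4 kcal/mol of electronic energy to distort partner B and the electronic interaction energy of -16.5 kcal/mol between them add up to the barrier of 7.8 kcal/mol in electronic energy above the separated molecules at B3LYP-D3(BJ)/def2-SVP in the gas phase. The figure to work with is a barrier in electronic energy above the separated molecules at ωB97M-V/def2-TZVP//B3LYP-D3(BJ)/def2-SVP in the gas phase that comes to 18.5 kcal/mol. The blind forecast of 22.0 kcal/mol for the barrier in electronic energy above the separated molecules at ωB97M-V/def2-TZVP//B3LYP-D3(BJ)/def2-SVP in the gas phase was 3.5 kcal/mol too high. The path runs in one stage. On the product side stands a reaction energy of -59.7 kcal/mol in electronic energy between the separate, relaxed molecules of the two sides at ωB97M-V/def2-TZVP//B3LYP-D3(BJ)/def2-SVP in the gas phase.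

Now the two new bonds, starting with the carbon-carbon one. The optimised structure has C3-C7 measuring 2.30 Å at the transition state, set against C3-C7 measuring 1.52 Å at the product end of the path. The blind forecast of 2.25 Å for C3-C7 at the transition state was 0.05 Å too short, which counts as a hit. The carbon-oxygen bond comes next, with O1-C9 measuring 2.20 Å, set against O1-C9 measuring 1.36 Å at the product end of the path. The blind forecast of 2.45 Å for O1-C9 at the transition state was 0.25 Å too long. The guess that C3-C7 would be the shorter forming bond at the transition state does not hold: O1-C9 is the shorter one.

Lengths give only part of the story, so bond orders and charges come in here. The charges are IAO charges and the bond orders are of Wiberg's kind, in the IAO basis, at B3LYP-D3(BJ)/def2-SVP. The transition state shows a bond order of 1.32 for C3-S6 at the transition state, a bond order of 2.42 for C7-C9 and a bond order of 1.15 for S6-O1. Between the partners, the transition state carries a net charge of 0.01 e on partner A at the transition state and a net charge of -0.01 e on partner B at the transition state. Atom by atom, the calculation pairs C3 with a charge of -0.23 e at the reactant end of the path with C3 with a charge of -0.15 e at the transition state. At the oxygen end it pairs O1 with a charge of -0.80 e at the reactant end of the path with O1 with a charge of -0.72 e at the transition state.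

That leaves the question of how far the new bonds have come. The bond order of C3-C7 at the transition state, 0.29, and that of O1-C9, 0.26, are about the same. C3-C7 has made 29% of its change in bond order at the transition state, and O1-C9 has made 24% of its change in bond order. On average the two forming bonds stand at 27% of their change in bond order. The optimised structure also has a synchronicity of 0.90 at the transition state. The blind forecast that the transition state would be central does not hold: the transition state is early.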